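When these two molecules meet, which carbon of the triple bond ends up on which carbon of the partner, and what does the calculation say about it?

Both paths begin from the same two molecules, `C/[N+:7]([CH2-:8])=[CH:3]\c1ccc([N+](=O)[O-])cc1` and `FC(F)[C:5]#[CH:1]`, and they differ in how the ends pair up. Let us read the structures slowly. In the nitrophenyl molecule, N7 carries a methyl group and is bonded to two carbons: the methylene end C8 and C3, which bears the nitrophenyl ring. As drawn, N7 has a positive charge and C8 a negative one. In the alkyne, C5 bears the difluoromethyl group, and C1 is the end of the triple bond that carries hydrogen.

On either path two bonds form and a ring of five atoms closes, with N7 inside it. One way of pairing is drawn here: `C/[N+:7]([CH2-:8])=[CH:3]\c1ccc([N+](=O)[O-])cc1.FC(F)[C:5]#[CH:1]>>C[N:7]1[CH2:8][C:5](C(F)F)=[CH:1][C@H:3]1c1ccc([N+](=O)[O-])cc1`. C3 joins the unsubstituted carbon C1, and C8 joins C5. This is the substituted carbon at unsubstituted carbon path. On this path C3-N7, drawn double in the starting molecule, drops to a single bond. Its product, `C[N:7]1[CH2:8][C:5](C(F)F)=[CH:1][C@H:3]1c1ccc([N+](=O)[O-])cc1`, has the difluoromethyl group on C5, next to C8 in the ring.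

The other pairing is `C/[N+:7]([CH2-:8])=[CH:3]\c1ccc([N+](=O)[O-])cc1.FC(F)[C:5]#[CH:1]>>C[N:7]1[CH2:8][CH:1]=[C:5](C(F)F)[C@@H:3]1c1ccc([N+](=O)[O-])cc1`. Here C3 joins C5, and C8 joins C1, which gives the substituted carbon at substituted carbon path. Its product, `C[N:7]1[CH2:8][CH:1]=[C:5](C(F)F)[C@@H:3]1c1ccc([N+](=O)[O-])cc1`, has the carbon with the difluoromethyl group bonded directly to C3, the ring carbon with the nitrophenyl group. In both products C1-C5 is drawn as a double bond.

That leaves three questions. How far have the new bonds come at each transition state? What barrier does each path have? And what sets the two transition states apart?

To track how far a bond has come, we need a definition: bond orders are Wiberg bond orders in the IAO basis, at B3LYP-D3(BJ)/def2-SVP. Take the substituted carbon at unsubstituted carbon path. The reacting atoms at its transition state form a ring of five atoms, and the optimised structure has 2.49 Å for C3-C1 and 2.43 Å for C8-C5 at the transition state of the substituted carbon at unsubstituted carbon path. In terms of progress, C3-C1 has covered 18% of the way to its product bond order, and C8-C5 has covered 19% of the way to its product bond order.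

Now turn to the substituted carbon at substituted carbon path. Its saddle point shows 2.57 Å for C3-C5 and 2.41 Å for C8-C1 at the transition state of the substituted carbon at substituted carbon path. Here, C3-C5 has covered 14% of the way to its product bond order, and C8-C1 has covered 20% of the way to its product bond order.

Next come the energies. What follows is electronic energy at ωB97M-V/def2-TZVP on geometries from B3LYP-D3(BJ)/def2-SVP in the gas phase, with each barrier counted from the separated molecules, wherever nothing else is named. Set side by side in the calculation, the barrier in electronic energy above the separated molecules at ωB97M-V/def2-TZVP//B3LYP-D3(BJ)/def2-SVP in the gas phase on the substituted carbon at substituted carbon path, -3.8 kcal/mol, and that on the substituted carbon at unsubstituted carbon path, -3.6 kcal/mol, are about the same.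

What, then, of the question you asked? The barrier in electronic energy above the separated molecules at ωB97M-V/def2-TZVP//B3LYP-D3(BJ)/def2-SVP in the gas phase of the substituted carbon at unsubstituted carbon path and that of the substituted carbon at substituted carbon path lie 0.2 kcal/mol apart, which counts as about the same. The substituted carbon at substituted carbon path and the substituted carbon at unsubstituted carbon path lie too close to name a winner.

We can still look inside the two transition states, one question at a time. How do the two new bonds stand against each other on each path? For the pairing of C3 with C1, C3-C1 at the transition state of the substituted carbon at unsubstituted carbon path, 2.49 Å, is longer than C8-C5, 2.43 Å, and at the transition state of the substituted carbon at unsubstituted carbon path, C8-C5 and C3-C1 are about equally far along. For the pairing of C3 with C5, C3-C5 at the transition state of the substituted carbon at substituted carbon path, 2.57 Å, is longer than C8-C1, 2.41 Å.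

Where do the saddle points lie along the way from the starting molecules to the rings? In the calculation, the transition state is early in both paths.

And the two products? Computed from the relaxed structures, the reaction energy in electronic energy between the separate, relaxed molecules of the two sides at ωB97M-V/def2-TZVP//B3LYP-D3(BJ)/def2-SVP in the gas phase on the substituted carbon at substituted carbon path, -92.8 kcal/mol, and that on the substituted carbon at unsubstituted carbon path, -92.3 kcal/mol, are about the same.

One comparison remains for you to set beside that gap between the barriers: the barrier in electronic energy above the separated molecules at B3LYP-D3(BJ)/def2-SVP in the gas phase on the substituted carbon at substituted carbon path, -5.9 kcal/mol, is lower than that on the substituted carbon at unsubstituted carbon path, -4.8 kcal/mol.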